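Which groups sit on the atoms that react? Here is the step as drawn: `Fc1ccccc1[C:6]1=[CH:2][CH2:8][CH:9]=[CH:3][CH2:1]1>>Fc1ccccc1-[c:6]1[cH:2][cH:8][cH:9][cH:3][cH:1]1.[H][H]`. The ring of C6, C2, C8, C9, C3 and C1 has six members. The fluorophenyl group, with its fluorine on the carbon next to the point of attachment, stands on C6. C1 carries H1 and is bonded to C6, so the aryl group stands next to one of the two carbons that give up a hydrogen. C8 carries H8, and its ring neighbours C2 and C9 each bear a hydrogen and no other group. Two ring atoms separate C8 from C1 on either way round the ring. In the drawing, H8-C8 and C1-H1 break and the new bond H8-H1 forms.

The step drawn here, read from left to right, is a loss of dihydrogen from a cyclohexa-1,4-diene to an arene.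

What has to be known before any barrier can be quoted? First, where the structures come from. The saddle point and the minima on both sides were optimised at B3LYP-D3(BJ)/def2-SVP, and every other level here is a single point on those geometries. Then come the open questions. How high is the barrier at the level of the geometries? What does each other level give for this one saddle point? How many units separate each of those answers from the first?

An energy means nothing until its convention is stated. Barriers are counted from the reactant at its lowest located minimum; unless something else is named they are given in electronic energy, in the gas phase, at B3LYP-D3(BJ)/def2-SVP.

For the saddle point itself, the calculation finds a barrier in electronic energy above the reactant at its lowest located minimum at B3LYP-D3(BJ)/def2-SVP in the gas phase that comes to 45.9 kcal/mol. One single point on those geometries brings a barrier in electronic energy above the reactant at its lowest located minimum at B3LYP/6-31G(d)//B3LYP-D3(BJ)/def2-SVP in the gas phase that comes to 50.9 kcal/mol. Another yields a barrier in electronic energy above the reactant at its lowest located minimum at M06-2X/def2-TZVP//B3LYP-D3(BJ)/def2-SVP in the gas phase that comes to 50.1 kcal/mol. The remaining one has a barrier in electronic energy above the reactant at its lowest located minimum at ωB97X-D/def2-SVP//B3LYP-D3(BJ)/def2-SVP in the gas phase that comes to 51.1 kcal/mol.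

And how much energy separates the two sides of the drawn step? The first answer is a -1.6 kcal/mol reaction energy in electronic energy between the separate, relaxed molecules of the two sides at B3LYP-D3(BJ)/def2-SVP in the gas phase. Next comes a -3.0 kcal/mol reaction energy in electronic energy between the separate, relaxed molecules of the two sides at B3LYP/6-31G(d)//B3LYP-D3(BJ)/def2-SVP in the gas phase. After that stands a -0.4 kcal/mol reaction energy in electronic energy between the separate, relaxed molecules of the two sides at M06-2X/def2-TZVP//B3LYP-D3(BJ)/def2-SVP in the gas phase. The last answer is a 3.4 kcal/mol reaction energy in electronic energy between the separate, relaxed molecules of the two sides at ωB97X-D/def2-SVP//B3LYP-D3(BJ)/def2-SVP in the gas phase.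

That leaves the third question, asked of the barrier alone and in the same sequence of single points. Set against B3LYP-D3(BJ)/def2-SVP, B3LYP/6-31G(d)//B3LYP-D3(BJ)/def2-SVP raises the barrier, counted from the reactant at its lowest located minimum, by 5.0 kcal/mol, both in electronic energy in the gas phase. Next, set against B3LYP-D3(BJ)/def2-SVP, M06-2X/def2-TZVP//B3LYP-D3(BJ)/def2-SVP raises the barrier, counted from the reactant at its lowest located minimum, by 4.2 kcal/mol, both in electronic energy in the gas phase. Finally, set against B3LYP-D3(BJ)/def2-SVP, ωB97X-D/def2-SVP//B3LYP-D3(BJ)/def2-SVP raises the barrier, counted from the reactant at its lowest located minimum, by 5.2 kcal/mol, both in electronic energy in the gas phase.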